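In `O=c1o[cH:8][cH:4][c:1](C(F)(F)F)[cH:6]1.CC(=O)[C:5]#[CH:7]>>CC(=O)[C:5]1=[CH:7][C@H:8]2OC(=O)[C@@H:6]1[C:1](C(F)(F)F)=[CH:4]2`, the bonds to be made are C6-C5 and C8-C7, and four other bonds change order. The step drawn here, read from left to right, is a Diels-Alder reaction of a 2-pyrone with an alkyne.

The pyrone is a six-membered ring of five carbons and one oxygen. The ring oxygen is bonded to C8 and to the carbonyl carbon, and the carbonyl carbon is bonded to C6. The remaining ring atoms, C6, C1, C4 and C8, make up the diene: C6-C1 and C4-C8 are drawn as double bonds, with the single bond C1-C4 between them. C6, C4 and C8 each carry one hydrogen, and C1 carries the trifluoromethyl group. The alkyne has a hydrogen on its terminal carbon, C7, and an acetyl group on C5.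

The two ends of the diene meet the two ends of the alkyne. C6, next to the carbonyl carbon, is joined to C5, the alkyne carbon with the acetyl group. C8, next to the ring oxygen, is joined to C7, the alkyne carbon with the hydrogen. C6-C1 and C4-C8 each drop to a single bond, and C1-C4 rises to a double bond. C5-C7 goes from a triple bond to a double bond. The ring oxygen stays bonded to C8 and to the carbonyl carbon.

The product has a new six-membered carbon ring, running through C6, C5, C7, C8, C4 and C1. C6 and C8 are now bridgeheads, each bearing one hydrogen, and three two-atom bridges link them: C5-C7, C1-C4, and the ester link of ring oxygen and carbonyl carbon.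

Electronic energies in the gas phase, barriers from the separated molecules; both levels on geometries from B3LYP-D3(BJ)/def2-SVP. This step's barrier is 14.1 kcal/mol at B3LYP-D3(BJ)/def2-SVP and 17.7 kcal/mol at B3LYP-D3(BJ)/def2-TZVP: it moves by +3.6 kcal/mol. In its class, 77 steps computed alike, the same change comes to +3.7 kcal/mol in the median and to between +3.1 kcal/mol and +4.6 kcal/mol in eight of ten: this step lies inside that span. Add the class's median to a barrier at B3LYP-D3(BJ)/def2-SVP: in eight of ten or more of these steps the sum lay within 0.9 kcal/mol of the barrier at B3LYP-D3(BJ)/def2-TZVP; on a next step of the class allow for as much. For this step too the sum came within the allowance: 17.8 kcal/mol, 0.1 kcal/mol from its barrier at B3LYP-D3(BJ)/def2-TZVP; taken as it is, the barrier at B3LYP-D3(BJ)/def2-SVP misses that at B3LYP-D3(BJ)/def2-TZVP by 3.6 kcal/mol; this step is itself among the 77 steps counted.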